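On the reactant side stands `C[C:5](=[O:2])[C@H:7](C(F)F)[SiH3:9]`, a ketone. Its carbonyl carbon C5 carries a methyl group and is joined by a single bond to C7. C7 is a stereocentre bearing a silyl group, a difluoromethyl group and one hydrogen. The carbonyl oxygen O2 has C5 as its one partner.

What stands on the product side? It is `C/[C:5]([O:2][SiH3:9])=[CH:7]/C(F)F`, an alkene with its double bond between C5 and C7. C5 bears the methyl group and a silyloxy group attached through O2, and C7 bears the difluoromethyl group and one hydrogen. Each side is a single neutral molecule, and the two are isomers. The stereocentre at C7 is gone on the product side.

As drawn, from left to right, this step is a 1,3-shift of a silyl group from carbon to oxygen.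

Which bonds are new, and which are gone? Si9-O2 forms, and Si9-C7 breaks.

What becomes of the carbon-oxygen double bond? C5-O2 drops to a single bond, and C7-C5 rises to a double bond.

The energies are electronic, in the gas phase; one set of geometries, optimised at B3LYP-D3(BJ)/def2-SVP, serves both levels; a reaction energy is the difference between the reactant and the product, each at its lowest located minimum.

At M06-2X/def2-TZVP this step's reaction energy is -10.6 kcal/mol; at ωB97M-V/def2-TZVP it is -7.6 kcal/mol: the reaction energy shifts by +3.0 kcal/mol.

For this class (203 counted steps), the median shift is +2.9 kcal/mol and eight of ten fall between +2.5 kcal/mol and +3.4 kcal/mol; among those counted, this step lies inside that span.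

On a further step of the class, add 2.9 kcal/mol to its reaction energy at M06-2X/def2-TZVP to estimate the one at ωB97M-V/def2-TZVP, usually to within 0.5 kcal/mol, as far as that span reaches from the median; such a margin covers the move from one level to the other and says nothing of the error left at the second.

On this step: -10.6 kcal/mol plus 2.9 kcal/mol gives -7.7 kcal/mol; at ωB97M-V/def2-TZVP the calculation gives -7.6 kcal/mol; the two values lie 0.1 kcal/mol apart, inside the margin.

How often such an estimate holds was counted on some computed cases of the class; for further cases it may hold less often.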